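`C[Si](C)(C)[C:4]#[N+:1][O-:3].C[C:5](F)=[CH2:8]>>C[Si](C)(C)[C:4]1=[N:1][O:3][CH2:8][C@:5]1(C)F`

`Fc1ccc([C:4]#[N+:1][O-:3])cc1.C[C:5](F)=[CH2:8]>>C[C@:5]1(F)[C:4](c2ccc(F)cc2)=[N:1][O:3][CH2:8]1`

As drawn, from left to right, either reaction is a 1,3-dipolar cycloaddition of a nitrile oxide to an alkene.

The alkene is the same in the trimethylsilyl member and the 4-fluorophenyl member: its C5 carries a fluorine atom and a methyl group, and its C8 is a methylene end, joined to C5 by a double bond. The other partner in each is a nitrile oxide, a chain of C4, N1 and O3 with a triple bond C4-N1, a formal positive charge on N1 and a formal negative charge on O3. In both members two bonds form: C4-C5 joins one end of the nitrile oxide to the substituted alkene carbon, and O3-C8 joins the other end to the methylene carbon. No bond breaks outright as drawn. C5-C8 drops to a single bond, and C4-N1 drops to a double bond. The one group that is changed stands directly on C4, an atom that takes on a new bond. The trimethylsilyl member has a trimethylsilyl group there, bonded through silicon; the 4-fluorophenyl member has a 4-fluorophenyl group, bonded through a ring carbon, with the fluorine on the opposite ring carbon. Each product is a ring of five atoms, C4, N1, O3, C8 and C5, in which C5 keeps its fluorine atom and methyl group and C4 keeps the changed group.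

The kind of energy and the medium stay the same throughout: electronic energy, in the gas phase; no structure is optimised anew for either level: the geometries are those of B3LYP-D3(BJ)/def2-SVP; both members' barriers are counted from the separated molecules; no lower barrier is named where the two lie within 1.0 kcal/mol. At B3LYP-D3(BJ)/def2-SVP one finds a barrier of 20.4 kcal/mol for the trimethylsilyl member and of 13.5 kcal/mol for the 4-fluorophenyl member: the 4-fluorophenyl member has the lower one, by 6.9 kcal/mol. At ωB97M-V/def2-TZVP the barrier is 26.2 kcal/mol for the trimethylsilyl member and 18.8 kcal/mol for the 4-fluorophenyl member; the 4-fluorophenyl member's is the lower by 7.4 kcal/mol. The trimethylsilyl member's barrier moves by +5.8 kcal/mol from B3LYP-D3(BJ)/def2-SVP to ωB97M-V/def2-TZVP, the 4-fluorophenyl member's by +5.3 kcal/mol; the gap, the 4-fluorophenyl member's barrier less the trimethylsilyl member's, goes from -6.9 kcal/mol to -7.4 kcal/mol: a move of 0.5 kcal/mol. With 781 pairs of 884 reactions of this class counted, 4.8 kcal/mol is the median size of a barrier's move and 0.3 kcal/mol that of a gap's; eight of ten gaps move by 0.6 kcal/mol or less; where the gap is called at B3LYP-D3(BJ)/def2-SVP, in 445 pairs, the order holds at ωB97M-V/def2-TZVP in 409, turns in none and is too close to call in 36; the count holds this pair too. If a further pair of this class is in question, the gap at ωB97M-V/def2-TZVP is estimated as the gap at B3LYP-D3(BJ)/def2-SVP, plus or minus 0.6 kcal/mol in eight cases of ten; against a gap's 0.3 kcal/mol, a barrier's own median move is 4.8 kcal/mol: twice as much or more; the 0.6 kcal/mol comes from the spread of the gaps' moves and holds nothing of the error of either level. For this pair the gap's move is 0.5 kcal/mol: within the 0.6 kcal/mol of eight in ten; the pair's order holds: the 4-fluorophenyl member has the lower barrier at B3LYP-D3(BJ)/def2-SVP and at ωB97M-V/def2-TZVP.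

How often such an estimate holds was counted on some computed cases of the class; for further cases it may hold less often.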